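What could the forecaster see? The forecaster could see the structures, the bonds that change, the level and the medium; it could see no number of the calculation. Anyone may check the drawing: `O=[N+]([O-])/[C:2](=[CH:9]\COC[CH:3]=[CH2:6])[CH:7]=[CH2:8]>>O=[N+]([O-])[C:2]1=[CH:7][CH2:8][CH2:6][C@H:3]2COC[C@H:9]21`.

The step drawn here, read from left to right, is an intramolecular Diels-Alder reaction.

Start with what the drawing settles. C2 carries the nitro group and stands in the chain C8, C7, C2, C9, with double bonds at C7-C8 and C9-C2. The other end of the molecule holds the double bond C3-C6. A link of carbon, oxygen and carbon joins C9 to C3. Two bonds form, C9-C3 and C8-C6. C2-C7 rises to a double bond, while C9-C2, C7-C8 and C3-C6 each drop to a single bond. The product as drawn has a six-membered carbon ring fused to a five-membered ring that holds the oxygen.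

The drawing leaves open how hard this step is and how its saddle point looks. From these structures the forecaster reasoned that the nitro group would lower the empty orbital of the diene and that the largest lobe of this orbital would lie at C9. It argued that the filled orbital of the plain alkene would reach toward C9. The forecaster thought that the link would hold C9 and C3 close from the outset. The forecaster expected a short C9-C3 at the transition state and a stretched C8-C6. The forecaster judged an unactivated alkene to be a demanding partner, and it reasoned that the nitro group and the link within one molecule would bring the barrier down. It assumed that a start from the extended reactant would add a cost for folding. The forecaster pictured partly formed bonds at the saddle point and expected a central transition state.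

What does the calculation say to each of these items? Energies need a convention first: unless something else is named, an energy here is an electronic energy at ωB97M-V/def2-TZVP on geometries from B3LYP-D3(BJ)/def2-SVP in the gas phase and a barrier is counted from the reactant at its lowest located minimum. How high is the climb? The calculation gives a 24.3 kcal/mol barrier at ωB97M-V/def2-TZVP//B3LYP-D3(BJ)/def2-SVP in the gas phase, in electronic energy, above the reactant at its lowest located minimum. The blind forecast of 24.0 kcal/mol for the barrier in electronic energy above the reactant at its lowest located minimum at ωB97M-V/def2-TZVP//B3LYP-D3(BJ)/def2-SVP in the gas phase proved 0.3 kcal/mol too low, which counts as a hit. And the step as a whole? It comes to a reaction energy of -47.9 kcal/mol at ωB97M-V/def2-TZVP//B3LYP-D3(BJ)/def2-SVP in the gas phase, in electronic energy, between the reactant and the product, each at its lowest located minimum.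

Next comes the saddle point itself. Is it a true saddle point? The optimised structure has a single imaginary frequency of 485i cm-1. Of the stretching of the two forming bonds in the imaginary mode, C9-C3 makes up 40%; of the stretching of the two forming bonds in the imaginary mode, C8-C6 makes up 60%. The ring fusion at this point is cis.

What distance separates the first pair of reacting carbons? The structure has a C9-C3 distance of 2.32 Å at the transition state. The forecast of 2.05 Å for C9-C3 proved 0.27 Å too short. And the second pair? The same structure has a C8-C6 distance of 2.21 Å. The forecast of 2.45 Å for C8-C6 proved 0.24 Å too long. For scale, the path ends with a C9-C3 distance of 1.55 Å at the product end of the path and a C8-C6 distance of 1.53 Å.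

A distance says nothing directly about bonding, which needs its own measure: bond orders are Wiberg bond orders in the IAO basis and charges are IAO charges, at B3LYP-D3(BJ)/def2-SVP. The saddle point shows a C9-C3 bond order of 0.31 at the transition state and a C8-C6 bond order of 0.38. In the chain of four carbons the calculation finds a C2-C7 bond order of 1.33, a C9-C2 bond order of 1.46 and a C7-C8 bond order of 1.51. The alkene carbons show a C3-C6 bond order of 1.53.

Does the path pause anywhere between its ends? Along the path the bonds change in one stage. How far have the new bonds come at the saddle point? C9-C3 stands at 32% of its change in bond order at the transition state, and C8-C6 stands at 37% of its change in bond order. On average the two forming bonds stand at 35% of their change in bond order. The blind forecast that the transition state would be central does not hold: the saddle point is early.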